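Groups at the reacting atoms, straight off the drawing: `COC(=O)Oc1ccc([C:7]2=[CH:9][C:3](=[O:2])[C:10](=[O:5])[O:8]2)cc1>>COC(=O)Oc1ccc([C:7]([CH:9]=[C:3]=[O:2])=[O:8])cc1.[C-:10]#[O+:5]`. C7 carries the aryl group, a benzene ring joined to C7 through one ring carbon and, at the para carbon, to the oxygen of a methyl carbonate group. That carbonate group is separated from C7 by the whole benzene ring. C9, next to C7, bears one hydrogen. C3 and C10 are both carbonyl carbons, with O2 on C3 and O5 on C10, and the two are bonded directly to each other. O8 is the ring oxygen, sitting between C10 and C7. The five-membered ring runs C7, C9, C3, C10, O8 and closes back on C7. Its substituents are the aryl group, the hydrogen on C9 and the two carbonyl oxygens.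

As drawn, from left to right, this step is a loss of carbon monoxide from a furan-2,3-dione to an alpha-oxoketene.

Now the bookkeeping, atom by atom. One molecule goes in and two come out. Two bonds break, O8-C10 and C10-C3, and they are the two ring bonds at C10. C10 ends up bonded to O5 alone. C10-O5 rises to a triple bond, and that pair is the carbon monoxide.

The remaining four ring atoms stay in one chain, C7, C9, C3, with O8 still attached to C7. O8-C7 rises to a double bond, so the ring oxygen of the reactant becomes a ketone oxygen beside the aryl group. C9-C7 drops to a single bond. C3-C9 rises to a double bond. The carbon-carbon double bond of the ring has therefore moved one place along, from the C7 and C9 pair to the C9 and C3 pair.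

C3 keeps O2, drawn as a double bond on both sides, and now has just two neighbours, C9 and O2. That gives the cumulated end of the chain, C9, C3, O2. The hydrogen on C9 stays where it is, and the aryl group stays on C7. The methyl carbonate group is untouched. No pair of atoms is bonded in the products that was unbonded in the reactant. Every bond on the list lies among the five ring atoms and the two carbonyl oxygens.

How far a bond has come means the share that it has made of its change in Wiberg bond order between the path's two ends; energies are electronic, at B3LYP-D3(BJ)/def2-SVP, in the gas phase, counted from the minimum at the reactant end of the path. The step has a barrier of 28.5 kcal/mol and a reaction energy of +19.4 kcal/mol. The saddle point in numbers: O8-C10 2.07 Å (bond order 0.25) and C10-C3 2.08 Å (bond order 0.35). There the two breaking bonds have come 68% of their way on the mean; in its class, 158 steps computed alike, the median is 69% and eight of ten lie between 65% and 74%: this step lies inside that span. Of these steps the half with a reaction energy of +18.8 kcal/mol or under has its saddle points at a median of 67%, the other half at 72%: in this class the bonds have come less far at the saddle points of the less uphill steps; this step is of the more uphill half. Three classes, computed alike and ordered by their median reaction energies, each with that median and, behind it, the median of how far the bonds have come at its saddle points: 149 steps of the kind a 1,3-dipolar cycloaddition of a nitrile imine to an alkyne: -107.9 kcal/mol, 15%; 53 steps of the kind a [2+2] cycloaddition of a ketene with an alkene to a cyclobutanone: -28.4 kcal/mol, 41%; this step's own class, 158 steps: +18.8 kcal/mol, 69%. Of every 100 steps of this step's class 78 have the bond in O8-C10's place further along at the saddle point, 0 the one in C10-C3's place, and in 22 the two are level or no call can be made; in this step O8-C10 is the further along. On a next step of this step's class allow for 5 points to either side of the class's median: eight of ten or more of its steps lie within that; less far the less uphill that next step is. On the same geometries the more reliable ωB97M-V/def2-TZVP gives this step a reaction energy of +12.3 kcal/mol. At ωB97M-V/def2-TZVP the median reaction energy for this step's class would be about +12 kcal/mol in place of +18.8 kcal/mol.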